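`CC(=O)[C:7](C)=[N+:2]=[N-:1].COC(=O)[C:9]#[N:4]`

We begin with the ring in which the bonds change: at the saddle point the reacting atoms C7, N2, N1, N4 and C9 form a ring of five atoms, and the reaction that brings them there is `CC(=O)[C:7](C)=[N+:2]=[N-:1].COC(=O)[C:9]#[N:4]>>COC(=O)[C:9]1=[N:4][N:1]=[N:2][C@:7]1(C)C(C)=O`. On the left, C7 carries a methyl group and an acetyl group and is doubly bonded to N2, which bears the positive formal charge, while N1 at the end bears the negative one. In the partner, C9 carries the ester group and is triply bonded to N4. Reading across the arrow, we see two new bonds, C7-C9 and N1-N4. C7-N2 drops to a single bond, and C9-N4, triple on the left, stands double on the right. The step drawn here, read from left to right, is a 1,3-dipolar cycloaddition of a diazo compound to a cyano group.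

We optimise the saddle point and the minima on both sides at B3LYP-D3(BJ)/def2-SVP in the gas phase, and every other level on our board is a single point on those structures. What does each of those levels do to the barrier? How high is the barrier at each of them? And what becomes of the energy of the whole step? Energies are given in electronic energy at B3LYP-D3(BJ)/def2-SVP in the gas phase and a barrier is counted from the separated molecules, unless something else is named.

We take the shifts one at a time, and the dispersion term comes up for questioning at the opening. At B3LYP-D3(BJ)/def2-SVP, in electronic energy, the D3(BJ) dispersion term lowers the barrier, counted from the separated molecules, by 8.6 kcal/mol. Next on the board come two levels that share a functional and differ in basis set. Going from B3LYP-D3(BJ)/def2-SVP to M06-2X/6-31G(d)//B3LYP-D3(BJ)/def2-SVP, in electronic energy in the gas phase, raises the barrier, counted from the separated molecules, by 1.7 kcal/mol. Going from B3LYP-D3(BJ)/def2-SVP to M06-2X/def2-TZVP//B3LYP-D3(BJ)/def2-SVP, in electronic energy in the gas phase, raises the barrier, counted from the separated molecules, by 5.8 kcal/mol. The last level keeps the basis set of the one before it and brings in a new functional. Going from B3LYP-D3(BJ)/def2-SVP to ωB97M-V/def2-TZVP//B3LYP-D3(BJ)/def2-SVP, in electronic energy in the gas phase, raises the barrier, counted from the separated molecules, by 3.0 kcal/mol.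

Now for the heights themselves, in the same order of levels: level after level on the same structures (the saddle point and the minima on both sides, from B3LYP-D3(BJ)/def2-SVP), the barrier in electronic energy above the separated molecules in the gas phase reads 13.4 kcal/mol at B3LYP-D3(BJ)/def2-SVP, 22.0 kcal/mol at B3LYP/def2-SVP, 15.1 kcal/mol at M06-2X/6-31G(d), 19.2 kcal/mol at M06-2X/def2-TZVP and 16.4 kcal/mol at ωB97M-V/def2-TZVP.

How do the two ends of the step lie, level by level? The geometry's own level has a -7.5 kcal/mol reaction energy in electronic energy between the separate, relaxed molecules of the two sides at B3LYP-D3(BJ)/def2-SVP in the gas phase. Next on the board comes a 0.0 kcal/mol reaction energy in electronic energy between the separate, relaxed molecules of the two sides at B3LYP/def2-SVP//B3LYP-D3(BJ)/def2-SVP in the gas phase. Then we write down a -12.8 kcal/mol reaction energy in electronic energy between the separate, relaxed molecules of the two sides at M06-2X/6-31G(d)//B3LYP-D3(BJ)/def2-SVP in the gas phase. Beside it goes a -7.2 kcal/mol reaction energy in electronic energy between the separate, relaxed molecules of the two sides at M06-2X/def2-TZVP//B3LYP-D3(BJ)/def2-SVP in the gas phase. Our list closes with a -12.4 kcal/mol reaction energy in electronic energy between the separate, relaxed molecules of the two sides at ωB97M-V/def2-TZVP//B3LYP-D3(BJ)/def2-SVP in the gas phase.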